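The tert-butyl member: `CC(C)(C)[N:2]=[N+:6]=[N-:5].C[C:3]#[C:9]Br>>CC(C)(C)[n:2]1[n:6][n:5][c:9](Br)[c:3]1C`. The pentafluorophenyl member: `Fc1c(F)c(F)c([N:2]=[N+:6]=[N-:5])c(F)c1F.C[C:3]#[C:9]Br>>C[c:3]1[n:2](-c2c(F)c(F)c(F)c(F)c2F)[n:6][n:5][c:9]1Br`.

As drawn, from left to right, either reaction is a 1,3-dipolar cycloaddition of an azide to an alkyne.

Both members share one alkyne, a propyne with a methyl group on C3 and a bromine atom on C9. Both also share one azide chain of three nitrogen atoms, N2, N6 and N5, drawn with a formal positive charge on N6 and a formal negative charge on N5. In each reaction two new bonds form: N2-C3 joins one end of the chain to the methyl-bearing alkyne carbon, and N5-C9 joins the other end to the bromine-bearing carbon. No bond is drawn as breaking. C3-C9, a triple bond in the alkyne, stands in the product as a ring bond, and N6-N5 stands there as a ring bond too. The one group that is changed sits on N2, an atom that gains a bond. In the tert-butyl member, N2 carries a carbon that bears three methyl groups. In the pentafluorophenyl member, N2 carries a six-membered carbon ring, and each of the other five ring carbons bears a fluorine atom. Each product is a triazole, a ring of five atoms running N2, N6, N5, C9, C3, with the bromine atom on C9, the methyl group on C3 and the varied group on N2.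

Each structure is the one optimised in the gas phase, and the solvent model is laid on it by a single point; which barrier is the lower is said only for gaps over 1.0 kcal/mol; either member's barrier starts from the separated molecules; every barrier below is an electronic energy at B3LYP-D3(BJ)/def2-SVP.

For the tert-butyl member the barrier in the gas phase is 17.6 kcal/mol, for the pentafluorophenyl member it is 14.1 kcal/mol: the pentafluorophenyl member has the lower one, by 3.5 kcal/mol.

In a conductor-like polarizable continuum model of toluene one finds a barrier of 18.2 kcal/mol for the tert-butyl member and of 14.8 kcal/mol for the pentafluorophenyl member; the pentafluorophenyl member's is the lower by 3.4 kcal/mol.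

Set against the gas phase, the conductor-like model of toluene moves the tert-butyl member's barrier by +0.6 kcal/mol and the pentafluorophenyl member's by +0.7 kcal/mol; the gap between the two, counted as the pentafluorophenyl member's barrier less the tert-butyl member's, changes from -3.5 kcal/mol to -3.4 kcal/mol, by 0.1 kcal/mol.

For the 420 pairs counted in this class, which 327 reactions make up, the same change of medium moves a barrier by 1.2 kcal/mol in the median and a pair's gap by 0.2 kcal/mol, sizes without sign; eight of ten gaps move by 0.5 kcal/mol or less; counted over the 226 pairs whose gap is called in the gas phase: the same order in the conductor-like model of toluene in 201, the other order in none, too close to call in 25; this pair is one of those counted.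

Turning to a further pair of the class, the gap in the conductor-like model of toluene is estimated as the gap in the gas phase, plus or minus 0.5 kcal/mol in eight cases of ten; the barriers themselves move at least twice as far: 1.2 kcal/mol in the median against 0.2 kcal/mol; none of these numbers says how accurate the continuum model is.

This pair's gap moves by 0.1 kcal/mol, within the 0.5 kcal/mol that eight of ten keep; and the order stands: the lower barrier is the pentafluorophenyl member's in the gas phase and in the conductor-like model of toluene.

How often such an estimate holds was counted on some computed cases of the class; for further cases it may hold less often.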